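Notes on `C[N+:6](=[CH2:7])[CH-:3]/[CH:10]=[C:4](/C1CC1)[CH3:8]>>C[N:6]([CH3:7])/[CH:3]=[CH:10]\[C:4](C1CC1)=[CH2:8]`: H8-C7 has to be made and H8-C8 has to be broken. The step drawn here, read from left to right, is a [1,6] shift of hydrogen from a methyl group, cis to the dipole on the far carbon of the vinyl group, to the methylene end of a vinyl azomethine ylide, giving an N-methyl-1-aminodiene.

Mapping the labels on the reactant, `[CH2:7]=[N+:6](C)[CH-:3]/[CH:10]=[C:4](\[CH3:8])C1CC1`: the methyl group that gives up H8 is C8, the far carbon of the vinyl group is C4, the near vinyl carbon is C10, and the methylene end of the dipole is C7. The dipole itself runs over C7, N6 and C3, with a formal plus charge on N6 and a formal minus charge on C3. C4 also carries a cyclopropyl ring, and N6 a methyl group. As drawn, C3 and C8 stand cis across the double bond between C10 and C4.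

The product, `[CH2:8]=[C:4](/[CH:10]=[CH:3]\[N:6](C)[CH3:7])C1CC1`, has no formal charges. N6 is an amine nitrogen here, and C7 is a methyl group whose third hydrogen is H8. C8 is a terminal methylene with two hydrogens left. N6-C7 drops to a single bond. C10-C3 rises to a double bond. C4-C10 drops to a single bond. C8-C4 rises to a double bond. The new double bonds make up the diene C3, C10, C4, C8, and N6 sits on its C3 end, cis to C4 across C10-C3.

Both reaction energies are differences between the reactant and the product, each at its lowest located minimum, product side less reactant side; throughout this class one molecule becomes another; the geometries, the harmonic frequencies and the energies all come from one level, B3LYP-D3(BJ)/def2-SVP in the gas phase; ideal gases, 1 atm for each species, 298.15 K: so the free energies are defined; the entropy term is the step's change of entropy times minus the temperature, and entropy that is lost gives that term a plus sign. In electronic energy the reaction energy is -20.7 kcal/mol, in free energy -19.0 kcal/mol: this step's correction comes to +1.7 kcal/mol. The number of molecules stays the same, so translation and nearly all rotation carry over: the entropy term alone comes to +1.1 kcal/mol; zero-point energy and thermal enthalpy make up the other +0.6 kcal/mol of the correction. Class aside, over 17,607 computed steps in which one molecule becomes another, none larger than 26 non-hydrogen atoms, the corrections have their median at +0.1 kcal/mol; -1.6 kcal/mol to +3.1 kcal/mol holds four in five; without a class to go by, the rule by the count of molecules gives the estimate: the electronic reaction energy itself, with a margin of 3.0 kcal/mol. Within the class, over 127 counted steps, the correction has its median at +1.4 kcal/mol; +0.3 kcal/mol to +2.5 kcal/mol holds four of five; this step lies inside that range. The reaction energy in free energy of a further step of this class is estimated as its electronic reaction energy plus 1.4 kcal/mol, the margin being 1.1 kcal/mol (how far that range reaches from its median: at least four in five of the counted steps stay within that margin); the margins told here describe the correction's spread, not the reaction energy's accuracy; the class's margin, 1.1 kcal/mol, is more than half of its median correction's 1.4 kcal/mol: the class's rule tells the sign of the correction rather than its size. Worked on this step, the rule by the count of molecules keeps -20.7 kcal/mol; the calculation has -19.0 kcal/mol; the two lie 1.7 kcal/mol apart, inside the count's margin of 3.0 kcal/mol. By the class's rule the estimate is -20.7 kcal/mol plus 1.4 kcal/mol, or -19.3 kcal/mol: a gap of 0.3 kcal/mol to the computed -19.0 kcal/mol, inside that rule's margin of 1.1 kcal/mol; the nearer estimate is the class's.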